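`C[C@@:2]12C[C@H](C=O)[C@@H:8]([N:7]=[N:3]1)[N:4]=[N:9]2>>C[C:2]1=[N:3][N:7]=[CH:8][C@@H](C=O)C1.[N:4]#[N:9]`

`C[C@@:2]12CC[C@@H:8]([N:7]=[N:3]1)[N:4]=[N:9]2>>C[C:2]1=[N:3][N:7]=[CH:8]CC1.[N:4]#[N:9]`

One class holds both reactions shown: taken from left to right as drawn, either one is a retro-Diels-Alder loss of dinitrogen from the bridged adduct of an azine and an alkene or allene.

The single change between the two structures is one group: the formyl member has a formyl group on a ring carbon where the hydrogen member has a hydrogen. On the left-hand side of each reaction stands one bridged bicyclic molecule, with C2 and C8 as its bridgeheads. Three bridges join them: N3 and N7, doubly bonded to each other; N9 and N4, also doubly bonded; and a two-carbon bridge. On the right-hand side stand two molecules: dinitrogen, made of N4 and N9, and a six-membered ring of C2, N3, N7, C8 and the two carbons of that bridge. In both members, C2-N9 and N4-C8 are gone. C2-N3 and C8-N7 rise to double bonds, N9-N4 rises to a triple bond, and N7-N3 drops to a single bond. The carbon that bears the changed group belongs to the two-carbon bridge and is bonded directly to C8, so the group stands next to an atom whose bonds change. On the right-hand side that carbon is still bonded to C8, now a doubly bonded ring carbon. On both sides a methylene carbon stands between it and C2.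

Which member has the lower, that is the more negative, reaction energy is said only for differences above 1.0 kcal/mol; the same structures, those optimised at B3LYP-D3(BJ)/def2-SVP, are used at both levels; neither the kind of energy nor the medium changes: each number is an electronic reaction energy in the gas phase; right-hand side less left-hand side, taken between the separate, relaxed molecules of the two sides: that is either member's reaction energy.

For the reaction energy at M06-2X/def2-TZVP the calculation returns -38.4 kcal/mol for the formyl member and -37.3 kcal/mol for the hydrogen member: the formyl member is lower in reaction energy by 1.1 kcal/mol.

At ωB97M-V/def2-TZVP the reaction energy of the formyl member is -36.3 kcal/mol and that of the hydrogen member -35.4 kcal/mol, 0.9 kcal/mol from each other: no lower member is named.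

On paper, the hydrogen member's reaction forwards and the formyl member's backwards add up to an exchange, whose energy is the hydrogen member's reaction energy less the formyl member's.

As the level changes, the formyl member's reaction energy shifts by +2.1 kcal/mol, the hydrogen member's by +1.9 kcal/mol; the difference was +1.1 kcal/mol and becomes +0.9 kcal/mol: a change of 0.2 kcal/mol.

Within the class (416 counted pairs from 385 reactions), this change of level shifts a reaction energy by 2.0 kcal/mol and the difference within a pair by 0.2 kcal/mol, median sizes; in eight pairs out of ten the difference changes by at most 0.3 kcal/mol; of 201 pairs with a lower member at M06-2X/def2-TZVP, that member is still the lower at ωB97M-V/def2-TZVP in 183, the other one in none, and the call is too close in 18; the pairs counted for the class include this pair.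

If a pair is a new one of this class, take the difference as it stands at M06-2X/def2-TZVP and use that value at ωB97M-V/def2-TZVP: eight pairs out of ten stay within 0.3 kcal/mol; the ranking is kept in 183 of 201 ranked pairs; one reaction energy alone shifts by 2.0 kcal/mol in the median, at least double the 0.2 kcal/mol of a difference; the 0.3 kcal/mol reflects how the differences scatter, not how accurate either level is.

The rule, applied to this pair, misses by 0.2 kcal/mol, within the 0.3 kcal/mol allowed; the ranking that can be given at M06-2X/def2-TZVP, with the formyl member lower, is too close to call at ωB97M-V/def2-TZVP.

How often such an estimate holds was counted on some computed cases of the class; for further cases it may hold less often.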